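Notes to self: four rival cycloadditions from one pair of molecules. The diene is `Cl[C:8]1=[CH:9][CH:6]=[CH:7]C1`, a five-membered ring with chlorine on C8 and hydrogen on C7, and one methylene joins those two diene ends. The diene runs C8, C9, C6, C7. The other molecule is `C1COC([CH:3]=[O:5])O1`, an aldehyde with C3 double-bonded to O5, and C3 carries a five-membered ring that holds two oxygens.

Two bonds form on every path, and the fork lies in which end meets which. The meta pairing forms C7-C3 and C8-O5. The ortho pairing forms C8-C3 and C7-O5. Each pairing comes in an exo and an endo version, and in each of the four the reacting atoms form a ring of six atoms. Drawn out, the exo meta path is `Cl[C:8]1=[CH:9][CH:6]=[CH:7]C1.C1COC([CH:3]=[O:5])O1>>Cl[C@@:8]12C[C@@H:7]([CH:6]=[CH:9]1)[C@H:3](C1OCCO1)[O:5]2`. On that path C6-C9 gains double-bond character, and C3-O5, C6-C7 and C8-C9 each drop to a single bond. In the meta products C8 carries chlorine and O5; in the ortho products it carries chlorine and C3.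

The forecaster reasoned that chlorine on C8 would feed its lone pairs into the diene and enrich C7. It reasoned that C3 would be the electrophilic end of the carbonyl, and that C7 should bond to C3. The forecaster judged that the ortho pairing would fight this polarization and would put the carbon bearing the acetal next to the chlorine. The forecaster expected that both ortho paths would lie above both meta paths. On the meta side it expected that endo would lie slightly below exo. On the ortho side it expected that exo would lie below endo because chlorine would press on the acetal in the endo arrangement.

Unless something else is named, barriers are counted from the separated molecules and given in electronic energy, in the gas phase, at ωB97M-V/def2-TZVP//B3LYP-D3(BJ)/def2-SVP. Across the four paths, the blind forecast that the barriers would rise in the order the endo meta path, the exo meta path, the exo ortho path and the endo ortho path does not hold: in rising order of the barrier in electronic energy above the separated molecules at ωB97M-V/def2-TZVP//B3LYP-D3(BJ)/def2-SVP in the gas phase: the endo meta path, 13.2 kcal/mol, and the endo ortho path, 13.3 kcal/mol, and the exo meta path, 14.2 kcal/mol, about the same; the exo ortho path, 16.0 kcal/mol.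

Now the two endo paths: the barrier in electronic energy above the separated molecules at ωB97M-V/def2-TZVP//B3LYP-D3(BJ)/def2-SVP in the gas phase of the endo meta path and that of the endo ortho path lie 0.1 kcal/mol apart, which counts as about the same. The endo meta path and the endo ortho path lie too close to name a winner. The whole series spans a range of 2.8 kcal/mol between the lowest and the highest value of the barrier in electronic energy above the separated molecules at ωB97M-V/def2-TZVP//B3LYP-D3(BJ)/def2-SVP in the gas phase in the series.

Next, how far the bonds have come at each saddle point; bond orders are Wiberg bond orders in the IAO basis, at B3LYP-D3(BJ)/def2-SVP. The transition state is central in all four paths. Take the exo meta path: C7-C3 has made 55% of its change in bond order at the transition state of the exo meta path, and C8-O5 has made 27% of its change in bond order. That saddle point has a synchronicity of 0.65 at the transition state of the exo meta path. Over on the endo ortho path, C8-C3 has made 52% of its change in bond order at the transition state of the endo ortho path, and C7-O5 has made 32% of its change in bond order. Its saddle point shows a synchronicity of 0.76 at the transition state of the endo ortho path. For the exo ortho path, C8-C3 has made 52% of its change in bond order at the transition state of the exo ortho path, and C7-O5 has made 35% of its change in bond order. This one comes with a synchronicity of 0.81 at the transition state of the exo ortho path. Finally the endo meta path, where C7-C3 has made 56% of its change in bond order at the transition state of the endo meta path, and C8-O5 has made 26% of its change in bond order. Here the saddle point has a synchronicity of 0.64 at the transition state of the endo meta path.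

A second set of barriers is worth keeping beside the first. Start with a barrier of 9.0 kcal/mol in electronic energy above the separated molecules at B3LYP-D3(BJ)/def2-SVP in the gas phase on the exo meta path. Then comes a barrier of 8.4 kcal/mol in electronic energy above the separated molecules at B3LYP-D3(BJ)/def2-SVP in the gas phase on the endo ortho path. Beside it stands a barrier of 10.3 kcal/mol in electronic energy above the separated molecules at B3LYP-D3(BJ)/def2-SVP in the gas phase on the exo ortho path. The set closes with a barrier of 8.4 kcal/mol in electronic energy above the separated molecules at B3LYP-D3(BJ)/def2-SVP in the gas phase on the endo meta path.

Last come the four bicyclic products, each set against the two starting molecules: in rising order of the reaction energy in electronic energy between the separate, relaxed molecules of the two sides at ωB97M-V/def2-TZVP//B3LYP-D3(BJ)/def2-SVP in the gas phase: the exo meta path, -18.5 kcal/mol; the endo meta path, -17.4 kcal/mol, and the endo ortho path, -17.0 kcal/mol, and the exo ortho path, -16.9 kcal/mol, about the same.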